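How high is the barrier of the step `c1n[c:9](C2CC2)[n:4][n:3][cH:6]1.COB(OC)[C:8]#[CH:7]>>COB(OC)[c:8]1[c:9](C2CC2)nc[cH:6][cH:7]1.[N:4]#[N:3]` at each level of theory on one set of structures, and how far does the number differ from level to level?

Two bonds have to be made, C6-C7 and C9-C8, and two have to be broken, C6-N3 and N4-C9. In the six-membered ring of `[cH:6]1cn[c:9](C2CC2)[n:4][n:3]1`, C6 and C9 stand opposite each other, with N3 and N4 between them on one side. C9 carries the cyclopropyl group and C6 carries a hydrogen. The other side of that ring, one nitrogen and one carbon with its hydrogen, takes part in none of these four bonds. The triple bond of `[CH:7]#[C:8]B(OC)OC` joins C7, which carries a hydrogen, to C8, which carries the dimethoxyboryl group. The new bonds tie C7 to C6 and C8 to C9, and N3 and N4 leave the ring as `N#N`. What stays is the new six-membered ring of `COB(OC)[c:8]1[cH:7][cH:6]cn[c:9]1C1CC1`, in which the boron-bearing C8 stands next to the cyclopropyl-bearing C9.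

The step drawn here, read from left to right, is a Diels-Alder reaction of a triazine or pyridazine with an alkyne in which dinitrogen leaves in the same kinetic step. From the saddle point the path followed at this level leads down to the aromatic ring and dinitrogen and passes the bicyclic adduct's geometry without stopping at a minimum.

The saddle point and the minima on both sides were optimised at B3LYP-D3(BJ)/def2-SVP, and every other level is a single point on those structures. What height does the climb have on these structures, and what does each of the other levels give for it? Unless the sentence names something else, read every energy as electronic energy at B3LYP-D3(BJ)/def2-SVP in the gas phase and every barrier as measured from the separated molecules. The reference is the geometry's own level, with a barrier of 15.6 kcal/mol in electronic energy above the separated molecules at B3LYP-D3(BJ)/def2-SVP in the gas phase.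

Three further levels stand beside it. Two of them share one basis set, and the third shares the basis set of the reference. The first single point yields a barrier of 27.2 kcal/mol in electronic energy above the separated molecules at B3LYP/6-31G(d)//B3LYP-D3(BJ)/def2-SVP in the gas phase. The second carries a barrier of 17.3 kcal/mol in electronic energy above the separated molecules at M06-2X/6-31G(d)//B3LYP-D3(BJ)/def2-SVP in the gas phase. The third comes to a barrier of 18.6 kcal/mol in electronic energy above the separated molecules at ωB97X-D/def2-SVP//B3LYP-D3(BJ)/def2-SVP in the gas phase.

Now the two ends of the path, taken in the same order. The reference stands at a reaction energy of -91.3 kcal/mol in electronic energy between the separate, relaxed molecules of the two sides at B3LYP-D3(BJ)/def2-SVP in the gas phase. The first single point yields a reaction energy of -85.4 kcal/mol in electronic energy between the separate, relaxed molecules of the two sides at B3LYP/6-31G(d)//B3LYP-D3(BJ)/def2-SVP in the gas phase. The second carries a reaction energy of -93.3 kcal/mol in electronic energy between the separate, relaxed molecules of the two sides at M06-2X/6-31G(d)//B3LYP-D3(BJ)/def2-SVP in the gas phase. The third comes to a reaction energy of -93.9 kcal/mol in electronic energy between the separate, relaxed molecules of the two sides at ωB97X-D/def2-SVP//B3LYP-D3(BJ)/def2-SVP in the gas phase.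

That leaves the second half of the question: how far does each barrier lie from the reference? For the first single point, with B3LYP-D3(BJ)/def2-SVP as the reference, B3LYP/6-31G(d)//B3LYP-D3(BJ)/def2-SVP gives a barrier, counted from the separated molecules, that is 11.6 kcal/mol higher, in electronic energy in the gas phase. For the second, with B3LYP-D3(BJ)/def2-SVP as the reference, M06-2X/6-31G(d)//B3LYP-D3(BJ)/def2-SVP gives a barrier, counted from the separated molecules, that is 1.7 kcal/mol higher, in electronic energy in the gas phase. And for the third, with B3LYP-D3(BJ)/def2-SVP as the reference, ωB97X-D/def2-SVP//B3LYP-D3(BJ)/def2-SVP gives a barrier, counted from the separated molecules, that is 3.0 kcal/mol higher, in electronic energy in the gas phase.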